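`O=[C:8]([N:7]=[N+:9]=[N-:6])[CH2:3]COc1ccccc1>>[N:6]#[N:9].O=[C:8]=[N:7][CH2:3]COc1ccccc1`

`CN(C)C(=O)C[CH2:3][C:8](=O)[N:7]=[N+:9]=[N-:6]>>CN(C)C(=O)C[CH2:3][N:7]=[C:8]=O.[N:9]#[N:6]`

The two reactions drawn here belong to one class: read from left to right, each is a Curtius rearrangement.

Start with what stays the same: the phenoxy member and the dimethylcarbamoyl member share one working end. In each, the carbonyl carbon C8 carries its oxygen, the methylene carbon C3 and an azide chain made of N7, N9 and N6, so both starting materials are acyl azides. Beyond C3, each chain has one further methylene carbon. The drawn bond changes are the same in both reactions: C3-C8 breaks, N7-N9 breaks and C3-N7 forms. C8-N7 rises to a double bond, and N6-N9 to a triple bond.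

The one thing changed is the group on that further methylene carbon. The phenoxy member has a phenoxy group there, its oxygen bonded to that carbon and to a benzene ring. The dimethylcarbamoyl member has a dimethylcarbamoyl group there, its carbonyl carbon bonded to that methylene and to a nitrogen bearing two methyl groups. Either group stands one carbon away from C3, and none of its own bonds change.

Each reaction gives two products: a nitrogen molecule made of N9 and N6, and an isocyanate in which C8 is bonded to its oxygen and to N7, and N7 to C3. The phenoxy member's isocyanate keeps the phenoxy group, and the dimethylcarbamoyl member's keeps the dimethylcarbamoyl group.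

The kind of energy and the medium stay the same throughout: electronic energy, in the gas phase; a gap is called only where it is larger than 1.0 kcal/mol; either member's barrier starts from the reactant at its lowest located minimum; the energies at both levels rest on the geometries optimised at B3LYP-D3(BJ)/def2-SVP.

At B3LYP/def2-SVP one finds a barrier of 35.5 kcal/mol for the phenoxy member and of 38.7 kcal/mol for the dimethylcarbamoyl member: the two lie 3.2 kcal/mol apart, and the phenoxy member has the lower barrier.

The phenoxy member's barrier stands at 35.6 kcal/mol and the dimethylcarbamoyl member's at 38.7 kcal/mol at B3LYP-D3(BJ)/def2-SVP: the phenoxy member has the lower barrier, by 3.1 kcal/mol.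

Set against B3LYP/def2-SVP, B3LYP-D3(BJ)/def2-SVP moves the phenoxy member's barrier by +0.1 kcal/mol and the dimethylcarbamoyl member's by 0.0 kcal/mol: the gap (the dimethylcarbamoyl member's barrier less the phenoxy member's) goes from +3.2 kcal/mol to +3.1 kcal/mol and so moves by 0.1 kcal/mol.

Taking the counted pairs of the class together, 238 pairs of 183 reactions, a barrier's move has a median size of 0.4 kcal/mol, a gap's move one of 0.2 kcal/mol, and eight of ten gaps move by no more than 1.0 kcal/mol; 111 of the pairs have a gap that is called at B3LYP/def2-SVP: at B3LYP-D3(BJ)/def2-SVP the order is kept in 90 of these, turned round in none and too close to call in 21; this pair is one of those counted.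

Should a further pair of this class come up, the gap at B3LYP-D3(BJ)/def2-SVP is usually found within 1.0 kcal/mol of the gap at B3LYP/def2-SVP; a single barrier is another matter: its median move, 0.4 kcal/mol, is at least twice the gap's, 0.2 kcal/mol; these numbers leave aside how near either level comes to the truth.

The gap of this pair moves by 0.1 kcal/mol, which lies within the 1.0 kcal/mol that covers eight cases of ten; and the order stands: the lower barrier is the phenoxy member's at B3LYP/def2-SVP and at B3LYP-D3(BJ)/def2-SVP.

How often such an estimate holds was counted on some computed cases of the class; for further cases it may hold less often.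

The barriers are better taken from ωB97M-V/def2-TZVP, which on the same geometries gives 30.2 kcal/mol for the dimethylcarbamoyl member and 27.1 kcal/mol for the phenoxy member.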